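The bonds to be made and broken in `CC(C)[C:2]#[C:7][CH2:3][O:5][S:9]c1ccccc1>>CC(C)[C:2](=[C:7]=[CH2:3])[S@:9](c1ccccc1)=[O:5]` are C2-S9, which forms, and C3-O5, which breaks. As drawn, from left to right, this step is a [2,3]-sigmatropic rearrangement of a propargylic sulfenate to an allenyl sulfoxide. C2 and C7 are the two carbons of the triple bond of the reactant: C2 bears an isopropyl group, and C7 is joined to the methylene carbon C3. C3 bears O5, and O5 is singly bonded to S9, which bears a phenyl group. At the saddle point the reacting atoms form a ring of five atoms. In the product, C2 bears S9 beside its isopropyl group. C7-C3 rises to a double bond, and C2-C7, a triple bond in the reactant, is a double bond in the product: C2, C7 and C3 now make up an allene with a methylene end at C3. O5-S9 rises to a double bond, and O5 is bound to S9 alone. S9 is drawn as a stereocentre, bound to C2, O5 and the phenyl group. Both barriers are electronic energies in the gas phase, counted from the reactant at its lowest located minimum, on geometries from B3LYP-D3(BJ)/def2-SVP. 26.3 kcal/mol at M06-2X/def2-TZVP, 24.1 kcal/mol at ωB97M-V/def2-TZVP: this step's barrier moves by -2.2 kcal/mol between the two. In its class the 138 steps computed alike have a median move of -1.9 kcal/mol; between -2.5 kcal/mol and -1.2 kcal/mol fall eight of ten moves: this step lies inside that span. For a next step computed alike expect the barrier at ωB97M-V/def2-TZVP within 0.7 kcal/mol of its barrier at M06-2X/def2-TZVP plus the class's median: eight of ten or more of the steps counted came within the allowance. Taken as it is, this step's barrier at M06-2X/def2-TZVP misses the one at ωB97M-V/def2-TZVP by 2.2 kcal/mol; with the median added the sum reads 24.4 kcal/mol and misses by 0.3 kcal/mol: within the allowance. This step is itself among the 138 steps counted.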